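`CN1[CH2:1][C:4](F)=[C:9](C)[CH2:5]1>>Cn1[cH:1][c:4](F)[c:9](C)[cH:5]1.[H][H]`

`CC(C)[C:4]1=[C:9](C)[CH2:5]N(C)[CH2:1]1>>CC(C)[c:4]1[c:9](C)[cH:5]n(C)[cH:1]1.[H][H]`

The two reactions drawn here belong to one class: read from left to right, each is a loss of dihydrogen from a five-membered ring (a 1,4-elimination across the ring).

Single change between the two: the group on C4, a fluorine atom in the fluoro member and an isopropyl group in the isopropyl member. Everything else is drawn alike, and each label means the same atom in both. Each reactant is a five-membered ring of one nitrogen and four carbons. Going round: nitrogen, C1, C4, C9, C5, back to nitrogen. The nitrogen carries a methyl group, C1 and C5 are ring methylene carbons, C4 and C9 share the ring double bond, and C9 carries a methyl group. In both members two bonds break, C1-H1 and C5-H5, and one forms, H1-H5. In the ring, C4-C9 drops to a single bond, C1-C4 rises to a double bond and C9-C5 rises to a double bond. The changed group sits on C4, an atom of those ring bonds, directly next to C1, which gives up H1, and two bonds from C5, which gives up H5. The fluoro member ends as the pyrrole `C[c:9]1[cH:5]n(C)[cH:1][c:4]1F`, the isopropyl member as the pyrrole `C[c:9]1[cH:5]n(C)[cH:1][c:4]1C(C)C`, each with dihydrogen from H1 and H5.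

At 1.0 kcal/mol or less a gap counts as too close to call; both kinds of energy rest on the geometries computed at B3LYP-D3(BJ)/def2-SVP, and the harmonic frequencies are computed there too; a barrier means, for both members, the height above the reactant at its lowest located minimum; the numbers compared are barriers at B3LYP-D3(BJ)/def2-SVP in the gas phase; a free energy here means 298.15 K and an ideal gas at 1 atm for every molecule.

In electronic energy one finds a barrier of 48.4 kcal/mol for the fluoro member and of 46.3 kcal/mol for the isopropyl member, a gap of 2.1 kcal/mol with the isopropyl member as the lower.

In free energy, the fluoro member has a barrier of 44.2 kcal/mol and the isopropyl member one of 41.8 kcal/mol: the two lie 2.4 kcal/mol apart, and the isopropyl member has the lower barrier.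

With the change of the kind of energy the fluoro member's barrier moves by -4.2 kcal/mol and the isopropyl member's by -4.5 kcal/mol; taken as the isopropyl member's barrier less the fluoro member's, the gap is -2.1 kcal/mol in electronic energy and -2.4 kcal/mol in free energy, a move of 0.3 kcal/mol.

Taking the counted pairs of the class together, 245 pairs of 213 reactions, a gap moves by 0.3 kcal/mol in the median where a barrier moves by 4.0 kcal/mol (sizes alone), and by 0.6 kcal/mol or less in eight pairs of ten; where the gap is called in electronic energy, in 72 pairs, the order holds in free energy in 52, turns in none and is too close to call in 20; this pair is one of those counted.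

Turning to a further pair of the class, take the gap in electronic energy as the estimate of the gap in free energy, usually to within 0.6 kcal/mol; a single barrier is another matter: its median move, 4.0 kcal/mol, is at least twice the gap's, 0.3 kcal/mol; what is counted is what the change of the kind of energy does to a pair's gap, not the error of the harmonic treatment.

For this pair the gap's move is 0.3 kcal/mol: within the 0.6 kcal/mol that covers eight cases of ten; the order of the two holds, with the isopropyl member the lower in electronic energy as in free energy.

How often such an estimate holds was counted on some computed cases of the class; for further cases it may hold less often.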